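Begin at the reactant end of the path, with every bond as drawn, and take nothing on trust. Two separate molecules stand there: the diazo compound `C[CH:9]=[N+:6]=[N-:5]` and the alkyne `C[Si](C)(C)CC[C:1]#[CH:4]`. The product as drawn is `C[Si](C)(C)CC[C:1]1=[CH:4][C@H:9](C)[N:6]=[N:5]1`.

As drawn, from left to right, this step is a 1,3-dipolar cycloaddition of a diazo compound to an alkyne.

Check the labels against the drawing. C9 carries a methyl group and one hydrogen and is double-bonded to N6. N6 bears the positive formal charge and N5, at the far end of the chain, the negative one. That makes a chain of three atoms: C9, N6, N5. In the alkyne, C4 is the terminal carbon with its hydrogen, and C1 carries two methylene groups leading to the trimethylsilyl group. That makes a pair of atoms: C4 and C1.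

Three atoms and two atoms: the ring drawn in the product has five members. Two bonds form, C9-C4 and N5-C1. The silicon chain therefore ends up on the ring carbon bonded to N5, and the methyl group on the ring carbon bonded to N6. C9-N6 is drawn double on the left and single on the right. C4-C1 is drawn triple on the left and double on the right. The formal charges of the left side are gone on the right.

The drawing stops there, and every claim from here on needs its terms stated. For heights, unless something else is named, an energy here is an electronic energy at B3LYP-D3(BJ)/def2-SVP in the gas phase and a barrier is counted from the complex of the two partners. For bonds, the bond orders are of Wiberg's kind, in the IAO basis.

Where on the path does the transition state lie? The transition state is reached at 28% of the stretch of the path in which the bonds change. And how much of the change in bond order has happened by then? The two forming bonds have made 25% of their change in bond order at the transition state, on average: by that measure (under 40% early, over 60% late) it is early; where it lies on the way, in per cent of the stretch, is another measure.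

How high does that transition state stand? The calculation finds a 16.1 kcal/mol barrier at B3LYP-D3(BJ)/def2-SVP in the gas phase, in electronic energy, above the complex of the two partners. Right beside it stands an 18.2 kcal/mol barrier at ωB97M-V/def2-TZVP//B3LYP-D3(BJ)/def2-SVP in the gas phase, in electronic energy, above the complex of the two partners.

Is there a second saddle hiding along the way? In the computed profile, the path has a single stage.

Now test the two new contacts. What do C9-C4 and N5-C1 measure, and what order do they carry, near the middle of the stretch? Once 49% of the stretch of the path in which the bonds change lies behind, the electronic energy at B3LYP-D3(BJ)/def2-SVP in the gas phase has come to 8.0 kcal/mol above the complex of the two partners; C9-C4 measures 1.99 Å (bond order 0.63), N5-C1 measures 2.19 Å (0.48).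

And what do the same two bonds, C9-C4 and N5-C1, show close to the far side of the stretch? Once 96% of that stretch lies behind, the energy has come to -43.4 kcal/mol; C9-C4 measures 1.54 Å (bond order 1.00), N5-C1 measures 1.61 Å (0.94). At 96% of that stretch the path is not yet at its end: the energy there lies 9.5 kcal/mol above the minimum at the product end of the path. The whole step has a -52.9 kcal/mol reaction energy at B3LYP-D3(BJ)/def2-SVP in the gas phase, in electronic energy, between the minima at the two ends of the path.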